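`C[C:9]#[N+:7][S-:5].CC(C)(C)[C:8]#[CH:6]>>CC(C)(C)[c:8]1[c:9](C)[n:7][s:5][cH:6]1`

`Fc1c(F)c(F)c([C:9]#[N+:7][S-:5])c(F)c1F.CC(C)(C)[C:8]#[CH:6]>>CC(C)(C)[c:8]1[c:9](-c2c(F)c(F)c(F)c(F)c2F)[n:7][s:5][cH:6]1`

Read from left to right, both reactions drawn here are of one class: each is a 1,3-dipolar cycloaddition of a nitrile sulfide to an alkyne.

The single change between the two structures is the group on C9: a methyl group in the methyl member, a pentafluorophenyl group in the pentafluorophenyl member. That group is bonded directly to C9, one of the reacting atoms, through a carbon atom in both cases; in the pentafluorophenyl member this carbon belongs to a six-membered ring whose other five carbons each carry a fluorine atom. The remaining atoms of the drawing are common to the two reactions. The nitrile sulfide is a three-atom chain C9, N7, S5, with a carbon-nitrogen triple bond between C9 and N7, a formal positive charge on N7 and a formal negative charge on S5. Its partner in each reaction is the same terminal alkyne, in which C8 carries a tert-butyl group, C6 carries a hydrogen atom, and a triple bond joins the two. Two bonds form: C9-C8 joins the carbon end of the chain to the substituted alkyne carbon, and S5-C6 joins the sulfur end to the terminal one. No bond breaks. The five atoms C9, N7, S5, C6 and C8 close into a ring, so each product is an isothiazole: S5 and N7 are neighbours in the ring, C6 keeps its hydrogen, C8 keeps the tert-butyl group, and C9, next to it, keeps the methyl or pentafluorophenyl group.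

Gaps of 1.0 kcal/mol or less are left uncalled; one set of geometries, from B3LYP-D3(BJ)/def2-SVP, serves both kinds of energy, and the harmonic frequencies come from there too; all barriers here come from one level, B3LYP-D3(BJ)/def2-SVP, in the gas phase; the zero of both barriers is the separated molecules; 298.15 K and 1 atm, ideal gas, are the conditions of the free energies; at the saddle point the two molecules move as one: of two molecules' translation and rotation only one molecule's is left, and the free energy counts that loss where the electronic energy does not. In electronic energy, the methyl member has a barrier of 12.2 kcal/mol and the pentafluorophenyl member one of 10.2 kcal/mol; the gap is 2.0 kcal/mol, and the lower barrier is the pentafluorophenyl member's. In free energy one finds a barrier of 24.0 kcal/mol for the methyl member and of 21.7 kcal/mol for the pentafluorophenyl member: the pentafluorophenyl member has the lower barrier, by 2.3 kcal/mol. Between electronic energy and free energy the two barriers move by +11.8 kcal/mol (the methyl member) and +11.5 kcal/mol (the pentafluorophenyl member); the gap, the pentafluorophenyl member's barrier less the methyl member's, goes from -2.0 kcal/mol to -2.3 kcal/mol: a move of 0.3 kcal/mol. For the 343 pairs counted in this class, which 273 reactions make up, 11.8 kcal/mol is the median size of a barrier's move and 0.4 kcal/mol that of a gap's; eight of ten gaps move by 1.0 kcal/mol or less; 116 of the pairs have a gap that is called in electronic energy: in free energy the order is kept in 84 of these, turned round in none and too close to call in 32; the count takes in this pair too. Turning to a further pair of the class, the estimate of the gap in free energy is the gap in electronic energy, to within 1.0 kcal/mol in eight cases of ten; a single barrier is another matter: its median move, 11.8 kcal/mol, is at least twice the gap's, 0.4 kcal/mol; these numbers are on the change of the kind of energy alone, not on how true the harmonic treatment is. Here the gap moves by 0.3 kcal/mol, which is within the allowance of 1.0 kcal/mol; and the order stands: the lower barrier is the pentafluorophenyl member's in electronic energy and in free energy.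

How often such an estimate holds was counted on some computed cases of the class; for further cases it may hold less often.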